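Which bonds have to be made and broken between the labelled atoms of the reaction `C[N:8]=[N+:6]=[N-:4].CC[C:5](C(=O)OC)=[CH2:7]>>CC[C@:5]1(C(=O)OC)[N:8](C)[N:6]=[N:4][CH2:7]1`? As drawn, from left to right, this step is a 1,3-dipolar cycloaddition of an azide to an alkene. Two bonds have to be made, N8-C5 and N4-C7, and neither molecule loses an atom. N8-N6 drops to a single bond, and C5-C7 drops to a single bond. The azide is methyl azide, a chain of three nitrogens: N8 carries the methyl group, N6 in the middle carries a formal positive charge, and N4 at the open end carries a formal negative charge. The alkene has a methylene end, C7, and a second carbon, C5, which bears an ethyl group and a methyl ester group. The nitrogen with the methyl group joins the carbon with these two groups, and the unsubstituted nitrogen end joins the methylene carbon. The product carries no formal charge, and its ring of five atoms holds C5, N8, N6, N4 and C7 in that order. In it C5 is a stereocentre with four different neighbours, the ethyl group, the ester group, N8 and C7, and it is drawn as one configuration. The barriers told here are electronic energies, all at B3LYP-D3(BJ)/def2-SVP; the zero of every barrier is the separated molecules; the geometries are those optimised in the gas phase, and a solvent model enters by single-point energies on them. From the gas phase to a conductor-like polarizable continuum model of toluene this step's barrier goes from 10.5 kcal/mol to 11.4 kcal/mol, a shift of +0.9 kcal/mol with the change of medium. Looking at all 759 counted steps of this class, the barrier shifts by a median of +0.9 kcal/mol, in eight of ten steps by +0.4 kcal/mol to +1.6 kcal/mol; this step, itself counted, lies within that span. Should a further step of the class come up, the class's rule gives that step's barrier in the conductor-like model of toluene as the one in the gas phase plus 0.9 kcal/mol; the margin that goes with the estimate is 0.7 kcal/mol, the farthest that the span runs from its median; such a margin leaves the continuum model's own error aside; at 0.7 kcal/mol the margin is over half of the median's 0.9 kcal/mol: the rule says which way the barrier shifts rather than how far. For the step at hand, 10.5 kcal/mol plus 0.9 kcal/mol gives 11.4 kcal/mol, the very value computed in the conductor-like model of toluene, to the tenth; had nothing been added, 0.9 kcal/mol would lie between the two.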